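I start with the ring in which the bonds change: at the saddle point of `C1CC[CH:2]=[N+:3]([O-:9])C1.COC(=O)OC[C:5]#[CH:7]>>COC(=O)OC[C:5]1=[CH:7][O:9][N:3]2CCCC[C@@H:2]21`, the reacting atoms C2, N3, O9, C7 and C5 form a ring of five.

I read the left side. C2 carries one hydrogen and is double-bonded to N3. N3 bears the positive charge, and O9, bonded to it, bears the negative one. C2 and N3 lie in a six-membered ring, and that ring stays. In the other molecule, C7 is the terminal carbon of the triple bond. C5 carries a methylene group, which bears the methyl carbonate group.

Now the right side. Two bonds form: C2-C5 and O9-C7. C2-N3 drops to a single bond. C5-C7 is triple on the left and double on the right. The step drawn here, read from left to right, is a 1,3-dipolar cycloaddition of a nitrone to an alkyne.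

The saddle point and the minima on both sides were optimised at B3LYP-D3(BJ)/def2-SVP. Every other level here is a single point on those structures. I commit to three questions. How high is the barrier at the level of the optimisation? What do the single points give? How far does each stand from that reference?

I fix the convention now: unless something else is named, barriers are counted from the separated molecules and given in electronic energy, in the gas phase, at B3LYP-D3(BJ)/def2-SVP. For this step, the calculation gives a 2.0 kcal/mol barrier above the separated molecules, in electronic energy at B3LYP-D3(BJ)/def2-SVP in the gas phase. I take the single points one at a time. The first yields a 4.7 kcal/mol barrier above the separated molecules, in electronic energy at ωB97X-D/def2-SVP//B3LYP-D3(BJ)/def2-SVP in the gas phase. The second yields an 8.9 kcal/mol barrier above the separated molecules, in electronic energy at ωB97X-D/6-311+G(d,p)//B3LYP-D3(BJ)/def2-SVP in the gas phase.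

Next I compare the two sides of the reaction, in the same order of levels. I begin with a reaction energy of -54.2 kcal/mol between the separate, relaxed molecules of the two sides, in electronic energy at B3LYP-D3(BJ)/def2-SVP in the gas phase. Then I write down a reaction energy of -59.3 kcal/mol between the separate, relaxed molecules of the two sides, in electronic energy at ωB97X-D/def2-SVP//B3LYP-D3(BJ)/def2-SVP in the gas phase. I finish this list with a reaction energy of -52.0 kcal/mol between the separate, relaxed molecules of the two sides, in electronic energy at ωB97X-D/6-311+G(d,p)//B3LYP-D3(BJ)/def2-SVP in the gas phase.

That leaves my third question, and I return to the barriers. With B3LYP-D3(BJ)/def2-SVP as the reference, ωB97X-D/def2-SVP//B3LYP-D3(BJ)/def2-SVP gives a barrier, counted from the separated molecules, that is 2.7 kcal/mol higher, in electronic energy in the gas phase. With B3LYP-D3(BJ)/def2-SVP as the reference, ωB97X-D/6-311+G(d,p)//B3LYP-D3(BJ)/def2-SVP gives a barrier, counted from the separated molecules, that is 6.9 kcal/mol higher, in electronic energy in the gas phase.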